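`CC[C:6](=[O:9])/[CH:5]=[C:2](/C)[O:4][C:1](=O)c1cccc(Cl)c1`

At the reactant end of the path the chlorobenzoyl group is attached through its carbonyl carbon, C1, to O4, and O9 is a ketone oxygen. The reaction as drawn runs `CC[C:6](=[O:9])/[CH:5]=[C:2](/C)[O:4][C:1](=O)c1cccc(Cl)c1>>CC/[C:6]([O:9][C:1](=O)c1cccc(Cl)c1)=[CH:5]/[C:2](C)=[O:4]`. The step drawn here, read from left to right, is a 1,5-shift of an acyl group between the two oxygens of an enol ester of a 1,3-dicarbonyl compound.

In the left-hand structure O4 is bonded to C2, which carries a methyl group and stands in a double bond to C5. C5 bears one hydrogen and is bonded to C6, the ketone carbon, which carries an ethyl group and holds O9 in a double bond. A chain of three carbons, C2, C5 and C6, joins O4 to O9. In the right-hand structure C1 is bonded to O9, and O4 is a ketone oxygen on C2. The methyl group stays on C2 and the ethyl group on C6, so the two structures are distinct compounds.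

Two bonds are drawn as changing at C1: O9-C1 forms and O4-C1 breaks. The chain changes in the drawing as well: C6-C5 rises to a double bond and C2-O4 rises to a double bond, while O9-C6 drops to a single bond and C5-C2 drops to a single bond. C1 is the one atom that changes its oxygen partner, and the path is best read at that atom.

By bond order is meant the Wiberg bond order in the IAO basis. The level is B3LYP-D3(BJ)/def2-SVP in the gas phase and the energies are given in electronic energy, unless something else is named; a barrier is counted from the minimum at the reactant end of the path.

Attention goes to O9-C1 and O4-C1. At 1% of the stretch of the path in which the bonds change the electronic energy at B3LYP-D3(BJ)/def2-SVP in the gas phase is 4.1 kcal/mol above the minimum at the reactant end of the path, with O9-C1 at 2.36 Å (bond order 0.06), O4-C1 at 1.40 Å (0.92).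

Where does the transition state lie? The transition state lies at 51% of the stretch of the path in which the bonds change. Judged by how far the bond changes have come, the transition state is central.

How high does it lie? For the transition state the calculation finds a barrier of 15.0 kcal/mol in electronic energy above the minimum at the reactant end of the path at B3LYP-D3(BJ)/def2-SVP in the gas phase, and beside it stands a barrier of 15.8 kcal/mol in electronic energy above the minimum at the reactant end of the path at ωB97M-V/def2-TZVP//B3LYP-D3(BJ)/def2-SVP in the gas phase.

How do O9-C1 and O4-C1 stand to each other at the transition state? O9-C1 and O4-C1 are about equally far along at the transition state.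

Do the two bonds change together or one after the other along the path? Along the path O9-C1 and O4-C1 change together.

Beyond the transition state, O9-C1 and O4-C1 are again the bonds to read. At 75% of the stretch of the path in which the bonds change the electronic energy at B3LYP-D3(BJ)/def2-SVP in the gas phase is 8.8 kcal/mol above the minimum at the reactant end of the path, with O9-C1 at 1.46 Å (bond order 0.83), O4-C1 at 2.06 Å (0.17). At 75% of that stretch the path is not yet at its end: the energy there lies 8.2 kcal/mol above the minimum at the product end of the path. The step as a whole has a reaction energy in electronic energy between the minima at the two ends of the path at B3LYP-D3(BJ)/def2-SVP in the gas phase that comes to 0.6 kcal/mol.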